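`c1coc([C:9](CCC/[CH:3]=[CH:1]/[CH:8]=[CH2:6])=[CH2:7])c1`

A: C9 carries the furyl ring and one end of a three-carbon tether, and a double bond joins it to the methylene end C7. The tether's other end sits on C3. C3 is double-bonded to C1, C1 is single-bonded to C8, and C8 is double-bonded to the methylene end C6.

B: So what step do you draw from that?

A: The step runs `c1coc([C:9](CCC/[CH:3]=[CH:1]/[CH:8]=[CH2:6])=[CH2:7])c1>>c1coc([C@@:9]23CCC[C@@H:3]2[CH:1]=[CH:8][CH2:6][CH2:7]3)c1`. The step drawn here, read from left to right, is an intramolecular Diels-Alder reaction.

B: Which bonds change?

A: Two bonds form: C6-C7 and C3-C9. C8-C1 rises to a double bond. C6-C8, C1-C3 and C7-C9 each drop to a single bond. The drawn product has a six-membered ring fused to a five-membered ring.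

B: What would one expect from these structures alone?

A: The forecaster reasoned that C9 would be hard to bond as a fully substituted carbon, and that the furyl group would stabilise partial character there. The forecaster concluded that C6-C7 should form ahead of C3-C9.

B: And the course of the path?

A: The forecaster inferred a single concerted stage without an intermediate, since it saw no strong polarization in the diene.

B: What about height and position?

A: The forecaster argued that the missing activating groups and the quaternary centre forming at C9 would weigh on the barrier. It expected the transition state to be central.

B: Then on to the calculation. What is its footing?

A: The level is B3LYP-D3(BJ)/def2-SVP in the gas phase and the energies are given in electronic energy, unless something else is named; a barrier is counted from the minimum at the reactant end of the path. Also, by bond order is meant the Wiberg bond order in the IAO basis, by charge the IAO charge.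

B: Which atoms do we watch on the climb?

A: Watch the pairs C6-C7 and C3-C9. There, 25% into the stretch of the path in which the bonds change, the electronic energy at B3LYP-D3(BJ)/def2-SVP in the gas phase stands at 16.8 kcal/mol above the minimum at the reactant end of the path; C6-C7 is 2.28 Å long (bond order 0.24), C3-C9 is 2.62 Å long (0.11).

B: Where does the transition state lie?

A: The transition state lies at 39% of the stretch of the path in which the bonds change. The blind forecast that the transition state would be central does not hold: judged by how far the bond changes have come, the transition state is early.

B: How high does it stand?

A: The calculation finds a barrier in electronic energy above the minimum at the reactant end of the path at B3LYP-D3(BJ)/def2-SVP in the gas phase that comes to 19.6 kcal/mol. Beside it stands a barrier in electronic energy above the minimum at the reactant end of the path at ωB97M-V/def2-TZVP//B3LYP-D3(BJ)/def2-SVP in the gas phase that comes to 25.4 kcal/mol. The blind forecast of 27.0 kcal/mol for the barrier in electronic energy above the minimum at the reactant end of the path at B3LYP-D3(BJ)/def2-SVP in the gas phase came out 7.4 kcal/mol too high.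

B: Do C6-C7 and C3-C9 change together or one after the other?

A: The blind forecast that C6-C7 would change before C3-C9 along the path holds: along the path C6-C7 changes before C3-C9. C6-C7 is half changed at 40% of the stretch of the path in which the bonds change, and C3-C9 is half changed at 59% of that stretch. On the overall course, the blind forecast that the path would run in one stage holds: along the path the bonds change in one stage.

B: And what do C6-C7 and C3-C9 look like at the far side of the stretch?

A: 98% into the stretch of the path in which the bonds change, the electronic energy at B3LYP-D3(BJ)/def2-SVP in the gas phase stands at 17.2 kcal/mol below the minimum at the reactant end of the path; C6-C7 is 1.55 Å long (bond order 0.99), C3-C9 is 1.75 Å long (0.87). The point at 98% of that stretch is not the path's end: its energy stands 14.1 kcal/mol above the minimum at the product end of the path. Overall, the step has a reaction energy of -31.3 kcal/mol in electronic energy between the minima at the two ends of the path at B3LYP-D3(BJ)/def2-SVP in the gas phase.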